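A: The problem: for `[H]/N=[CH:4]/[C:1](O)=[CH:2]\C>>[H]/N=[C:4]1\[CH:1](O)[CH:2]1C`, how high is the barrier, and which of the two new bonds, C1-H4 or C4-C2, is further along at the transition state? On the convention: the level is B3LYP-D3/TZVP in the gas phase and the energies are given in electronic energy, unless something else is named; a barrier is counted from the reactant as the data set optimised it on its own. Bond orders and charges are ours, at B3LYP-D3(BJ)/def2-SVP on the geometries of the RGD1 data set; the energies are that set's own, at B3LYP-D3/TZVP; the set assigned the saddle point to this reaction with a trained classifier, and it reports no path followed from it at a DFT level.

B: Read me the structures, then.

A: In the reactant, C4 is the imine carbon. It carries H4 and is bonded to C1. C1 bears the hydroxyl group and is double-bonded to C2, which holds a methyl group. In the product, C4, C1 and C2 make a three-membered ring, the imine nitrogen stands outside it on C4, and the former H4 sits on C1.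

B: So which bonds change?

A: C4-H4 breaks, C1-H4 forms, and C4-C2 forms, which closes the ring. C1-C2 drops to a single bond.

B: And which atoms take part at the saddle point?

A: H4, C4, C1 and C2, a ring of four reacting atoms. H4 changes hands between two neighbouring carbons, and the ring closure joins the two carbons on either side of C1.

B: Where does H4 stand between its two carbons, and how close are C4 and C2?

A: The geometry of the saddle point shows C1-H4 at 1.32 Å and C4-C2 at 2.45 Å and C4-H4 at 1.45 Å at the transition state.

B: Distances to hydrogen and between carbons are different scales. What do the bond orders say?

A: One word on their meaning: the charges are IAO charges and the bond orders are of Wiberg's kind, in the IAO basis, at B3LYP-D3(BJ)/def2-SVP on the data set's geometries. The calculation gives C4-H4 with a bond order of 0.37 at the transition state and C1-H4 with a bond order of 0.46. For the ring closure it gives C4-C2 with a bond order of 0.28, and for the former double bond C1-C2 with a bond order of 1.28.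

B: As shares of each bond's own change?

A: On the two new bonds: C1-H4 has made 50% of its change in bond order, and C4-C2 has made 27% of its change in bond order. For the breaking bond, C4-H4 has made 60% of its change in bond order.

B: That leaves the comparison that was asked for.

A: C1-H4 is further along than C4-C2 at the transition state.

B: Where does the saddle point stand overall?

A: By the calculation, on average the three forming and breaking bonds stand at 46% of their change in bond order at the transition state, and this is a central transition state.

B: Now the energies. How high is the climb?

A: The calculation gives a barrier of 94.5 kcal/mol in electronic energy at B3LYP-D3/TZVP in the gas phase (above the reactant as the data set optimised it on its own).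

B: And how do the two sides compare?

A: The calculation gives a reaction energy in electronic energy at B3LYP-D3/TZVP in the gas phase (between the molecules of the two sides, each as the data set optimised it on its own) that comes to 28.3 kcal/mol.

B: And the way back?

A: For that direction the calculation gives a reverse barrier in electronic energy at B3LYP-D3/TZVP in the gas phase (above the product as the data set optimised it on its own) that comes to 66.2 kcal/mol.

The answer: a barrier of 94.5 kcal/mol in electronic energy at B3LYP-D3/TZVP in the gas phase (above the reactant as the data set optimised it on its own); C1-H4 further along than C4-C2 at the transition state.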